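Groups at the reacting atoms, as drawn in `N#CC[N:2]=[N+:9]=[N-:1].CC/[CH:6]=[CH:7]/C=O>>CC[C@@H:6]1[N:1]=[N:9][N:2](CC#N)[C@H:7]1C=O`: a cyanomethyl group on N2 at one end of the azide, an ethyl group on C6 and a formyl group on C7 of the alkene. The step drawn here, read from left to right, is a 1,3-dipolar cycloaddition of an azide to an alkene.

The azide, cyanomethyl azide, is a chain of three nitrogens: N2, N9 and N1. N2 carries the methylene that links it to the cyano group. N9, in the middle, carries a formal plus charge, and the terminal N1 carries a formal minus charge. N2-N9 and N9-N1 are both drawn double. The other molecule is an unsaturated aldehyde with a chain of five carbons. C6 and C7 are its two alkene carbons, each with one hydrogen, and the double bond between them is drawn trans, with ethyl and formyl on opposite sides. The formyl carbon is attached directly to C7, and the cyano group stands one carbon away from N2. The bonds inside these two groups stay as drawn.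

Two bonds form: N2-C7 and N1-C6. The azide end bearing cyanomethyl joins the alkene carbon bearing formyl, and the negatively charged end joins the alkene carbon bearing ethyl. N2-N9 drops to a single bond, and C7-C6 drops to a single bond. The product is a formally neutral five-membered ring of N1, N9, N2, C7 and C6, with N9-N1 drawn double. C6 now bears ethyl and N1, C7 bears formyl and N2, and both carbons are drawn as stereocentres.

Electronic energies in the gas phase, barriers from the separated molecules; both levels on geometries from B3LYP-D3(BJ)/def2-SVP. This step's barrier is 12.1 kcal/mol at B3LYP-D3(BJ)/def2-SVP and 18.3 kcal/mol at ωB97M-V/def2-TZVP: it moves by +6.2 kcal/mol. Over 443 steps of the class, computed alike, that change has a median of +6.3 kcal/mol; its middle eight tenths run from +5.4 kcal/mol to +7.2 kcal/mol: this step lies inside that span. In eight of ten or more of these steps the class's median, added to the barrier at B3LYP-D3(BJ)/def2-SVP, gave the barrier at ωB97M-V/def2-TZVP to within 0.9 kcal/mol: on a next step of the class computed alike allow for that much. On this step itself 12.1 kcal/mol with the median added gives 18.4 kcal/mol, 0.1 kcal/mol from the 18.3 kcal/mol at ωB97M-V/def2-TZVP: within that allowance.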